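Bonds to make and break in `CC(C)/[CH:7]=[S+:5]/[O-:1].C[CH:2]=[CH2:3]>>CC(C)[C@H:7]1[S:5][O:1][C@@H:2](C)[CH2:3]1`: C7-C3 and O1-C2 form, and no bonded pair comes apart outright, while C7-S5 drops to a single bond and C3-C2 drops to a single bond. The step drawn here, read from left to right, is a 1,3-dipolar cycloaddition of a sulfine (a thiocarbonyl oxide) to an alkene. This sulfine has two forms, and this step starts from the one with the larger group on carbon across from the oxygen; its barrier and reaction energy count from that form alone. In the sulfine, C7 carries an isopropyl group and one hydrogen and is doubly bonded to S5. S5 bears the formal plus charge, and O1, singly bonded to S5, bears the formal minus charge. In the alkene, C2 carries a methyl group and one hydrogen, and C3 is a methylene end. The product carries no formal charges, and C7, S5, O1, C2 and C3 make up its five-membered ring. Its two stereocentres are C7, with the isopropyl group, and C2, with the methyl group. Each barrier stands above the separated molecules; one level serves throughout, B3LYP-D3(BJ)/def2-SVP, and the energies are electronic; the geometries are those optimised in the gas phase, and a solvent model enters by single-point energies on them. In the gas phase this step's barrier is 8.2 kcal/mol; in a conductor-like polarizable continuum model of toluene it is 9.0 kcal/mol, and the shift is +0.8 kcal/mol. Across the 492 steps counted in this class, the shifts centre on a median of +1.3 kcal/mol, with eight of ten inside +0.7 kcal/mol to +1.9 kcal/mol; this step, itself counted, lies within that span. As for a further step of this class, the barrier in the gas phase plus 1.3 kcal/mol serves as the estimate of the one in the conductor-like model of toluene; the margin that goes with the estimate is 0.6 kcal/mol (so far does the span reach from its median); the margin is on the shift alone, not on how true the continuum model is. Worked through for this step, 8.2 kcal/mol plus 1.3 kcal/mol equals 9.5 kcal/mol, and the calculation in the conductor-like model of toluene has 9.0 kcal/mol; the gap, 0.5 kcal/mol, lies inside the margin; without the 1.3 kcal/mol of the rule the gap is 0.8 kcal/mol. A basis as small as def2-SVP describes oxidised sulfur poorly. B3LYP-D3(BJ)/def2-SVP puts this step's gas-phase barrier too low: on the same geometries ωB97M-V/def2-TZVP gives 18.6 kcal/mol.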